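What sits at the reacting atoms? In the triazine `c1[cH:7][n:9][n:4][cH:1]n1`, C1 and C7 each bear one hydrogen; C1 stands between N4 and a further ring nitrogen, and C7 stands between N9 and a ring carbon that bears hydrogen. In the alkyne `[CH:6]#[C:2]Cc1cccnc1`, C6 is the terminal carbon with its hydrogen, and C2 bears a methylene group that links it to a pyridine ring, at a carbon meta to that ring's nitrogen.

The reaction as drawn is `c1n[cH:1][n:4][n:9][cH:7]1.c1cncc(C[C:2]#[CH:6])c1>>c1cncc(C[c:2]2[cH:1]nc[cH:7][cH:6]2)c1.[N:9]#[N:4]`. The step drawn here, read from left to right, is a Diels-Alder reaction of a triazine or pyridazine with an alkyne in which dinitrogen leaves in the same kinetic step. From the saddle point the path followed at this level leads down to the aromatic ring and dinitrogen; at the bicyclic adduct's geometry, far below the saddle point, it crosses a nearly flat shelf, falling only a little, without stopping at a minimum: on this path cycloaddition and loss of dinitrogen are one step.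

Which bonds form between the two molecules? C1 joins C2 in the new bond C1-C2, and C7 joins C6 in the new bond C7-C6. C1 and C7 lie para to each other in the triazine ring, and C2 and C6 are the two carbons of the triple bond, which drops to an aromatic ring bond in the product.

Which bonds break? N4-C1 breaks and C7-N9 breaks. N9 and N4 are bonded to each other in the triazine ring, and they leave as dinitrogen, `[N:9]#[N:4]`, where N9-N4 is drawn as a triple bond.

What is new in the product? `c1cncc(C[c:2]2[cH:6][cH:7]cn[cH:1]2)c1` holds a new pyridine ring, made of C1, C2, C6, C7 and the unlabelled carbon and nitrogen of the triazine. In that ring C2 bears the methylene group, and C1, C6 and C7 each bear hydrogen.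

Gas phase, electronic energies, barriers from the separated molecules; the geometries come from B3LYP-D3(BJ)/def2-SVP. From B3LYP-D3(BJ)/def2-SVP to B3LYP-D3(BJ)/def2-TZVP this step's barrier goes from 18.8 kcal/mol to 22.0 kcal/mol: by +3.2 kcal/mol. Of its class 296 steps are computed alike: for them that move has a median of +3.5 kcal/mol, and eight of ten lie between +2.7 kcal/mol and +5.0 kcal/mol: this step lies inside that span. The B3LYP-D3(BJ)/def2-TZVP barrier of a next step computed alike is estimated from its B3LYP-D3(BJ)/def2-SVP barrier by adding the class's median, and 1.5 kcal/mol is the allowance: eight of ten or more of the counted steps lay inside. Left as they are, this step's two barriers are 3.2 kcal/mol apart; the median puts the sum at 22.3 kcal/mol, a distance of 0.3 kcal/mol: within the allowance. This step belongs to the 296 steps counted.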